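Start with what the drawing shows. The diene `FC(F)(F)/[CH:7]=[CH:4]/[CH:5]=[CH2:2]` is an open chain of four carbons. Its end carbon C7 carries a trifluoromethyl group and one hydrogen, and its other end, C2, is a plain methylene end. The C4-C7 double bond is drawn trans, and C5 sits between C4 and the C2-C5 double bond. The dienophile `O=C1NC(=O)[CH:1]=[CH:3]1` is a five-membered imide ring with a hydrogen on nitrogen. Its two alkene carbons, C1 and C3, each carry one hydrogen, and each is bonded to a carbonyl group.

Put the two together and the drawing becomes `FC(F)(F)/[CH:7]=[CH:4]/[CH:5]=[CH2:2].O=C1NC(=O)[CH:1]=[CH:3]1>>O=C1NC(=O)[C@H:1]2[C@@H:7](C(F)(F)F)[CH:4]=[CH:5][CH2:2][C@@H:3]12`. C2-C3 forms and C7-C1 forms, which closes a new ring onto the imide. C2-C5 drops to a single bond, C4-C7 drops to a single bond, C3-C1 drops to a single bond, and C5-C4 rises to a double bond.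

Both paths make the same two bonds, and they go by different names, endo and exo. On the endo path the rest of the dienophile's ring, the ring that holds C3 and C1, points towards the diene's two inner carbons, C5 and C4. On the exo path that ring points away from them. The endo path ends at `O=C1NC(=O)[C@@H:3]2[CH2:2][CH:5]=[CH:4][C@H:7](C(F)(F)F)[C@H:1]12` and the exo path at `O=C1NC(=O)[C@@H:3]2[CH2:2][CH:5]=[CH:4][C@@H:7](C(F)(F)F)[C@H:1]12`, two drawings with opposite configuration at C7.

The forecaster reasoned that the carbonyl carbons would gain overlap with C4 and C5 in the endo arrangement. The forecaster thought that the compact endo geometry would also benefit from dispersion between the diene and the imide ring. It reasoned that one carbonyl oxygen would come close to the fluorines in that geometry, and that the repulsion would shave off part of the advantage. The diene's reduced electron richness should also weaken the overlap a little. The forecaster expected that the endo transition state would stay below the exo one, and it guessed a figure for the gap.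

The setting, unless another is named: electronic energy, ωB97M-V/def2-TZVP//B3LYP-D3(BJ)/def2-SVP, the gas phase, with a barrier measured from the separated molecules. On the endo-exo question, the blind forecast that the endo path would have the lower barrier holds: the barrier in electronic energy above the separated molecules at ωB97M-V/def2-TZVP//B3LYP-D3(BJ)/def2-SVP in the gas phase on the endo path, 14.4 kcal/mol, is lower than that on the exo path, 18.4 kcal/mol. The blind forecast of 1.5 kcal/mol for the gap by which the endo path would lie below the other, both barriers taken in electronic energy above the separated molecules at ωB97M-V/def2-TZVP//B3LYP-D3(BJ)/def2-SVP in the gas phase, came out 2.5 kcal/mol too small.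

The endo path is favoured over the exo path, of the paths computed, and the barrier in electronic energy above the separated molecules at ωB97M-V/def2-TZVP//B3LYP-D3(BJ)/def2-SVP in the gas phase of the exo path lies 4.0 kcal/mol above that of the endo path.

The saddle points come next. At each one the reacting atoms form a ring of six atoms, and the two new bonds are the ones to measure. Take the endo structure: C7-C1 at the endo transition state, 2.31 Å, is longer than C2-C3, 2.23 Å. Now the exo structure: C7-C1 at the exo transition state, 2.35 Å, is longer than C2-C3, 2.22 Å. Setting the same bond side by side across the two paths, C7-C1 at the endo transition state, 2.31 Å, is shorter than that bond at the exo transition state, 2.35 Å.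

To judge how far each bond has come, the bond orders are of Wiberg's kind, in the IAO basis, at B3LYP-D3(BJ)/def2-SVP. On the endo path, at the endo transition state, C2-C3 and C7-C1 are about equally far along. Across the pair, the two paths are about the same in the C2-C3 distance, the share of its change in bond order that C2-C3 has made and the share of its change in bond order that C7-C1 has made, all at the transition state. As for where the saddle point sits on each route, the transition state is early in both paths.

At the product end of the two paths, the reaction energy in electronic energy between the separate, relaxed molecules of the two sides at ωB97M-V/def2-TZVP//B3LYP-D3(BJ)/def2-SVP in the gas phase on the endo path, -46.7 kcal/mol, is higher than that on the exo path, -50.9 kcal/mol. For a second reading of the same two transition states, the barrier in electronic energy above the separated molecules at B3LYP-D3(BJ)/def2-SVP in the gas phase on the endo path, 6.8 kcal/mol, is lower than that on the exo path, 10.8 kcal/mol.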